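What can be read off the drawings before any number is trusted? The peracid `C[C:9](=O)[O:3]O` has an acyl carbon, C9, that bears a methyl group, a carbonyl oxygen and the peroxy oxygen O3, and O3 in turn bears a hydroxyl group. The amide `N[CH:8]=[O:1]` has a carbon, C8, that bears an amino group, a hydrogen and the carbonyl oxygen O1. The product is one molecule, `C[C:9](=O)[O:1][CH:8](N)[O:3]O`. Setting the two sides next to each other gives the list of changes. O3-C8 forms. C9-O1 forms. C9-O3 breaks. C8-O1 drops to a single bond. The reacting atoms O1, C8, O3 and C9 make a ring of four atoms at the transition state.

What would one expect from that alone? The forecaster reasoned that the amino group pushes electron density onto O1 and makes it a good donor toward C9. The forecaster thought that the acetyl carbonyl group could take up the density arriving at C9. It therefore expected C9-O1 to be further along than C9-O3 at the saddle point, with the acyl carbon looking like a tetrahedral adduct and O3 still close. For the barrier, the forecaster argued that a four-centre arrangement should be costly, that O3 should be a poor leaving oxygen which must also attack C8, and that the amino group should ease the cost by stabilising positive charge on C8.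

Bond orders (Wiberg, IAO basis) and IAO charges are ours, at B3LYP-D3(BJ)/def2-SVP on the geometries of the RGD1 data set. The saddle point and the energies are that set's own: electronic energies at B3LYP-D3/TZVP in the gas phase, each side as the set optimised it, each molecule on its own. The set assigned the saddle point to this reaction with a trained classifier, and it reports no path followed from it at a DFT level.

How long are the three bonds in the ring? The optimised saddle point has O3-C8 at 1.98 Å and C9-O1 at 1.63 Å and C9-O3 at 1.81 Å at the transition state. On the new bond at the acyl carbon: the forecast of 1.70 Å for C9-O1 came out 0.07 Å too long, which counts as a hit. For the breaking bond, the forecast of 1.85 Å for C9-O3 came out 0.04 Å too long, which counts as a hit.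

Lengths of different bonds are hard to weigh against each other. What do the bond orders say? In shares of change, C9-O1 has made 54% of its change in bond order, and C9-O3 has made 57% of its change in bond order. The blind forecast that C9-O1 would be further along than C9-O3 at the transition state stays open: the calculation does not settle it.

And the bond to C8? There O3-C8 has made 33% of its change in bond order at the transition state, and at the transition state, O3-C8 is less advanced than C9-O1. Where does that place the saddle point between the two sides? The three forming and breaking bonds have made 48% of their change in bond order on average at the transition state, and the saddle point is central.

How high is it? The calculation finds a barrier of 37.5 kcal/mol above the separate reactants. The blind forecast of 36.0 kcal/mol for the barrier came out 1.5 kcal/mol too low, which counts as a hit. How do the two sides compare? The step comes with a reaction energy of 4.5 kcal/mol. The way back then has a reverse barrier of 33.1 kcal/mol above the product.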